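`FC(F)(F)[C:3]#[N+:7][O-:4].CC(C)(Br)[CH:8]=[O:2]`

Take the ring of five atoms in which the bonds change and walk round it with me: C3, N7, O4, C8, O2, and back to C3. You will find three of these atoms in one molecule and two in the other. Here is the reaction as drawn, with those labels on it: `FC(F)(F)[C:3]#[N+:7][O-:4].CC(C)(Br)[CH:8]=[O:2]>>CC(C)(Br)[C@H:8]1[O:4][N:7]=[C:3](C(F)(F)F)[O:2]1`. As drawn, from left to right, this step is a 1,3-dipolar cycloaddition of a nitrile oxide to a carbonyl group.

Read the left side with me. In the molecule that holds the trifluoromethyl group, C3 bears that group and is joined to N7 by a triple bond. N7 carries a formal positive charge, and O4, bound to N7, carries a formal negative charge. In the other molecule, C8 bears one hydrogen and is joined by a double bond to O2. Its remaining neighbour is a carbon with two methyl groups and a bromine atom.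

Now read the right side. Two bonds form, C3-O2 and O4-C8, and these close the ring. O2-C8 drops to a single bond. C3-N7 is drawn there as a double bond, O4-N7 as a single bond, and the formal charges are gone.

Now you need numbers from the calculation, and they come with a convention. What follows is electronic energy at B3LYP-D3(BJ)/def2-SVP in the gas phase, with each barrier counted from the complex of the two partners, wherever nothing else is named. The bond orders are of Wiberg's kind, in the IAO basis.

Keep your eye on C3-O2 and O4-C8 as you go along the path from the reactant end. 2% of the way along the stretch of the path in which the bonds change, the electronic energy at B3LYP-D3(BJ)/def2-SVP in the gas phase lies 10.0 kcal/mol above the complex of the two partners; C3-O2 measures 2.31 Å (bond order 0.05), O4-C8 measures 2.57 Å (0.06).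

How high is the transition state? In the calculation, the climb comes out as a barrier of 18.0 kcal/mol above the complex of the two partners, in electronic energy at B3LYP-D3(BJ)/def2-SVP in the gas phase. Right beside it stands a barrier of 18.5 kcal/mol above the complex of the two partners, in electronic energy at ωB97M-V/def2-TZVP//B3LYP-D3(BJ)/def2-SVP in the gas phase.

Where on the path does it lie? The transition state is reached at 37% of the stretch of the path in which the bonds change.

And how far have the two forming bonds come at that point? The two forming bonds have made 29% of their change in bond order at the transition state, on average: by that measure (under 40% early, over 60% late) it is early; where it lies on the way, in per cent of the stretch, is another measure. The path runs in one stage.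

Now pass the transition state and look at C3-O2 and O4-C8 again, with the ring of C3, N7, O4, C8 and O2 in your mind. 98% of the way along the stretch of the path in which the bonds change, the electronic energy at B3LYP-D3(BJ)/def2-SVP in the gas phase lies 20.3 kcal/mol below the complex of the two partners; C3-O2 measures 1.37 Å (bond order 1.03), O4-C8 measures 1.57 Å (0.85). From the point at 98% of that stretch the energy has 7.4 kcal/mol yet to fall to the minimum at the product end of the path. The calculation gives a -27.7 kcal/mol reaction energy between the minima at the two ends of the path, in electronic energy at B3LYP-D3(BJ)/def2-SVP in the gas phase. With the geometries unchanged, a better level, ωB97M-V/def2-TZVP, gives this step a reaction energy of -38.5 kcal/mol.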